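`O=[C:7]=[CH:2]F.C[Si](C)(C)OC[CH:3]=[O:8]>>C[Si](C)(C)OC[C@H:3]1[C@H:2](F)[C:7](=O)[O:8]1`

`O=[C:7]=[CH:2]Cl.C[Si](C)(C)OC[CH:3]=[O:8]>>C[Si](C)(C)OC[C@@H:3]1[C@@H:2](Cl)[C:7](=O)[O:8]1`

The two reactions drawn here belong to one class: read from left to right, each is a [2+2] cycloaddition of a ketene with a carbonyl compound to a beta-lactone.

The fluoro member and the chloro member share one carbonyl partner, an aldehyde with the carbonyl carbon C3 and the carbonyl oxygen O8; a methylene group joins C3 to an oxygen that carries a trimethylsilyl group. The other partner in each case is a monosubstituted ketene, in which C7 is the central carbon, doubly bonded to its own oxygen and to C2, and C2 bears one hydrogen and one halogen. In both reactions two bonds form: C2-C3 joins the substituted carbon of the ketene to the aldehyde carbon, and C7-O8 joins the central carbon of the ketene to the aldehyde oxygen. C2-C7 drops to a single bond, and C3-O8 drops to a single bond. No pair of bonded atoms comes apart. The one change between the two reactions is the halogen: fluorine in the fluoro member, chlorine in the chloro member. It sits directly on C2, an end of the new bond C2-C3. Each product has a four-membered ring of three carbons and one oxygen. In it C7 is the lactone carbonyl carbon, C2 carries the halogen, and C3 carries the silyloxymethyl side chain.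

The two barriers have one kind of zero: the separated molecules; no lower barrier is named where the two lie within 1.0 kcal/mol; electronic energy and the gas phase hold for every barrier here; no structure is optimised anew for either level: the geometries are those of B3LYP-D3(BJ)/def2-SVP.

The fluoro member comes to a barrier of 5.6 kcal/mol at B3LYP-D3(BJ)/def2-SVP, the chloro member to one of 10.3 kcal/mol; the gap is 4.7 kcal/mol, and the lower barrier is the fluoro member's.

The fluoro member's barrier stands at 8.2 kcal/mol and the chloro member's at 13.2 kcal/mol at B3LYP-D3(BJ)/def2-TZVP, a gap of 5.0 kcal/mol with the fluoro member as the lower.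

Set against B3LYP-D3(BJ)/def2-SVP, B3LYP-D3(BJ)/def2-TZVP moves the fluoro member's barrier by +2.6 kcal/mol and the chloro member's by +2.9 kcal/mol; the chloro member's barrier less the fluoro member's makes a gap of +4.7 kcal/mol before the change and of +5.0 kcal/mol after, a move of 0.3 kcal/mol.

Across 461 counted pairs of 357 reactions in this class, the median size of a barrier's move is 2.8 kcal/mol, that of a gap's move 0.4 kcal/mol; 0.8 kcal/mol or less holds for eight of ten gaps; among the 338 pairs with a called gap at B3LYP-D3(BJ)/def2-SVP the order is the same at B3LYP-D3(BJ)/def2-TZVP for 323, the other way round for none and too close to call for 15; this pair is one of those counted.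

With a further pair of the class in view, the estimate of the gap at B3LYP-D3(BJ)/def2-TZVP is the gap at B3LYP-D3(BJ)/def2-SVP, to within 0.8 kcal/mol in eight cases of ten; the barriers themselves move at least twice as far: 2.8 kcal/mol in the median against 0.4 kcal/mol; the 0.8 kcal/mol comes from the spread of the gaps' moves and holds nothing of the error of either level.

This pair's gap moves by 0.3 kcal/mol, within the 0.8 kcal/mol that eight of ten keep; the pair's order holds: the fluoro member has the lower barrier at B3LYP-D3(BJ)/def2-SVP and at B3LYP-D3(BJ)/def2-TZVP.

How often such an estimate holds was counted on some computed cases of the class; for further cases it may hold less often.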